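Let us take the structures first, just as they are drawn. The open chain is `[H]/[N:4]=[N:1]/[N:6]=[C:8](O)O`. Start at C8: it bears two hydroxyl groups and is doubly bonded to N6. N6 is joined by a single bond to N1, and N1 is doubly bonded to N4, which carries the one hydrogen on nitrogen. You have a chain of four reacting atoms with a double bond at each end. The product is `O[C:8]1(O)[N:6]=[N:1][NH:4]1`, a four-membered ring. What has to happen? The two ends of the chain must join: C8-N4 forms. In the drawing, C8-N6 drops to a single bond, N6-N1 rises to a double bond, and N1-N4 drops to a single bond. The hydroxyl groups stay on C8 and the hydrogen stays on N4.

What would you make of this with no computer at hand? A forecaster who saw only the structures pictured an electrocyclic closure of a four-electron chain. It reasoned that the small ring with three nitrogens would be costly to make. It also thought that the open chain would give up its conjugation on closing. From this the forecaster expected a high barrier. The forecaster concluded that the transition state would look like the ring already, with the new bond largely developed. The forecaster argued that only one electronic reorganisation occurs, so the path should pass smoothly through a single transition state.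

Now walk the path with me from the reactant end. At the transition state the reacting atoms form a ring of four atoms. Two conventions before any value appears. For the energies: unless something else is named, an energy here is an electronic energy at B3LYP-D3(BJ)/def2-SVP in the gas phase, and a barrier is counted from the minimum at the reactant end of the path. For the bonding: by bond order is meant the Wiberg bond order in the IAO basis, by charge the IAO charge.

The thing to watch is the gap between the chain ends, C8 and N4. Where do they stand at the opening of the stretch? In the calculation, 24% into the stretch of the path in which the bonds change, the electronic energy at B3LYP-D3(BJ)/def2-SVP in the gas phase stands at 29.5 kcal/mol above the minimum at the reactant end of the path; C8-N4 is 2.05 Å long (bond order 0.29).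

How high is the top of the path? The optimised saddle point stands for a 30.6 kcal/mol barrier in electronic energy above the minimum at the reactant end of the path at B3LYP-D3(BJ)/def2-SVP in the gas phase. A single-point energy on the same geometry yields a 30.9 kcal/mol barrier in electronic energy above the minimum at the reactant end of the path at ωB97M-V/def2-TZVP//B3LYP-D3(BJ)/def2-SVP in the gas phase. On the height, the blind forecast of 38.0 kcal/mol for the barrier in electronic energy above the minimum at the reactant end of the path at B3LYP-D3(BJ)/def2-SVP in the gas phase was 7.4 kcal/mol too high.

And where on the path is that top? You can place it exactly: the transition state lies at 39% of the stretch of the path in which the bonds change. The blind forecast that the transition state would be late does not hold: judged by how far the bond changes have come, the transition state is central.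

Go on past the top and look again at the same pair of atoms. Computed there, 49% into the stretch of the path in which the bonds change, the electronic energy at B3LYP-D3(BJ)/def2-SVP in the gas phase stands at 30.0 kcal/mol above the minimum at the reactant end of the path; C8-N4 is 1.86 Å long (bond order 0.53).

One question is left: is there any halt on the way from chain to ring? As to the course of the path, the blind forecast that the path would run in one stage holds: the path runs in one stage.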